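`COC(=O)[c:1]1[n:9][n:8][cH:11][n:3][n:7]1.Br[C:10]#[CH:5]`

Question: how high is the barrier of this step, and how does the number depend on the starting point of the count, the level of theory and the solvent model?

The ester group sits on C1, which is bonded to N7 and N9. Across the six-membered ring, C11 carries hydrogen and is bonded to N3 and N8. In the alkyne, C10 carries bromine and C5 carries hydrogen. The reaction is `COC(=O)[c:1]1[n:9][n:8][cH:11][n:3][n:7]1.Br[C:10]#[CH:5]>>COC(=O)[C@@:1]12[N:9]=[N:8][C@@H:11]([N:3]=[N:7]1)[CH:5]=[C:10]2Br`. As drawn, C1-C10 forms and C11-C5 forms, so the bromine-bearing carbon ends up bonded to the ester-bearing carbon. C10-C5 goes from a triple to a double bond, C1-N7, C1-N9, N3-C11 and N8-C11 drop to single bonds, and N7-N3 and N9-N8 rise to double bonds. The step drawn here, read from left to right, is a Diels-Alder reaction of an azine with an alkyne.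

From the structures one would expect the ester group to lower the empty orbital of the ring and to make it more willing to accept electron density from the alkyne. The forecaster thought the bromine would leave the alkyne a poor partner. It reasoned that an alkyne would also pay more to bend. From these factors it inferred a value for the barrier. For the reaction energy, the forecaster reasoned that two strong sigma bonds would be made at the cost of one pi bond of the alkyne and a small ring stabilisation. The forecaster expected the two new single bonds to outweigh the cost of the two azo groups and the cage, so the step should release energy clearly.

For the energies, unless the sentence names something else, read every energy as electronic energy at ωB97M-V/def2-TZVP on geometries from B3LYP-D3(BJ)/def2-SVP in the gas phase and every barrier as measured from the separated molecules. The calculation places the step at a barrier of 17.9 kcal/mol at ωB97M-V/def2-TZVP//B3LYP-D3(BJ)/def2-SVP in the gas phase, in electronic energy, above the separated molecules. On the height of this climb, the blind forecast of 18.0 kcal/mol for the barrier in electronic energy above the separated molecules at ωB97M-V/def2-TZVP//B3LYP-D3(BJ)/def2-SVP in the gas phase was 0.1 kcal/mol too high, which counts as a hit.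

The count can also start from the complex that the two molecules form. Counted so, the step has a barrier of 22.6 kcal/mol at ωB97M-V/def2-TZVP//B3LYP-D3(BJ)/def2-SVP in the gas phase, in electronic energy, above the complex of the two partners. Counted from the complex of the two partners the barrier in electronic energy at B3LYP-D3(BJ)/def2-SVP in the gas phase is 6.1 kcal/mol higher than counted from the separated molecules. The depth of the complex is no sharp number here: in a double-zeta basis close partners borrow each other's basis functions, and that lowers both the complex and the transition state by a few kcal/mol against the separated molecules.

Next comes the level of theory, with the geometries kept. Side by side, the barrier in electronic energy above the separated molecules in the gas phase, always with the saddle point and the minima on both sides as optimised at B3LYP-D3(BJ)/def2-SVP, comes to 13.1 kcal/mol at B3LYP-D3(BJ)/def2-SVP, 15.4 kcal/mol at B3LYP-D3(BJ)/def2-TZVP, 18.2 kcal/mol at M06-2X/def2-TZVP, 18.5 kcal/mol at ωB97X-D/def2-SVP and 17.9 kcal/mol at ωB97M-V/def2-TZVP. Each can also be set against the geometry's own level. One at a time, from B3LYP-D3(BJ)/def2-SVP to B3LYP-D3(BJ)/def2-TZVP//B3LYP-D3(BJ)/def2-SVP the barrier, counted from the separated molecules, rises by 2.3 kcal/mol; both barriers are in electronic energy in the gas phase. Next, from B3LYP-D3(BJ)/def2-SVP to M06-2X/def2-TZVP//B3LYP-D3(BJ)/def2-SVP the barrier, counted from the separated molecules, rises by 5.1 kcal/mol; both barriers are in electronic energy in the gas phase. Then from B3LYP-D3(BJ)/def2-SVP to ωB97X-D/def2-SVP//B3LYP-D3(BJ)/def2-SVP the barrier, counted from the separated molecules, rises by 5.4 kcal/mol; both barriers are in electronic energy in the gas phase.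

Solvent comes last, in two pairs of continuum models. Going from the gas phase to a conductor-like polarizable continuum model of acetonitrile at B3LYP-D3(BJ)/def2-SVP, in electronic energy, moves the barrier, counted from the separated molecules, by 0.1 kcal/mol: the two values count as about the same. Next, going from the gas phase to the SMD (solvation model based on density) continuum model of acetonitrile at B3LYP-D3(BJ)/def2-SVP, in electronic energy, raises the barrier, counted from the separated molecules, by 1.9 kcal/mol. In the other pair, going from the gas phase to a conductor-like polarizable continuum model of toluene at B3LYP-D3(BJ)/def2-SVP, in electronic energy, moves the barrier, counted from the separated molecules, by 0.2 kcal/mol: the two values count as about the same. Then going from the gas phase to the SMD (solvation model based on density) continuum model of toluene at B3LYP-D3(BJ)/def2-SVP, in electronic energy, raises the barrier, counted from the separated molecules, by 2.6 kcal/mol.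

The end of the step remains. The path has a reaction energy of -40.9 kcal/mol at ωB97M-V/def2-TZVP//B3LYP-D3(BJ)/def2-SVP in the gas phase, in electronic energy, between the minima at the two ends of the path. The same path has a reaction energy of -39.7 kcal/mol at B3LYP-D3(BJ)/def2-SVP in the gas phase, in electronic energy, between the minima at the two ends of the path. The two sides have a reaction energy of -45.5 kcal/mol at ωB97M-V/def2-TZVP//B3LYP-D3(BJ)/def2-SVP in the gas phase, in electronic energy, between the separate, relaxed molecules of the two sides. The blind forecast of -28.0 kcal/mol for the reaction energy in electronic energy between the separate, relaxed molecules of the two sides at ωB97M-V/def2-TZVP//B3LYP-D3(BJ)/def2-SVP in the gas phase was 17.5 kcal/mol too high.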